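Groups first, in the reaction as drawn: `N#C[C:9]1=[C:4](C#N)[C@H:8]2[CH2:11][CH2:6][C@@H:10]1[CH:3]=[C:5]2c1ccccc1>>N#C[c:9]1[c:4](C#N)[cH:8][c:5](-c2ccccc2)[cH:3][cH:10]1.[CH2:11]=[CH2:6]`. As drawn, from left to right, this step is a retro-Diels-Alder loss of an alkene from a bicyclooctadiene to an arene. The reactant `N#C[C:4]1=[C:9](C#N)[C@H:10]2[CH:3]=[C:5](c3ccccc3)[C@@H:8]1[CH2:11][CH2:6]2` is a bicyclic skeleton with C8 and C10 as its bridgehead carbons, each carrying one hydrogen. The substituents stand one atom away from these bridgeheads. C8 has C4 as a neighbour, which bears a cyano group, and C5, which bears the phenyl group. C10 has C9 as a neighbour, which bears the second cyano group, and C3, which carries one hydrogen. Double bonds join C4 to C9 and C3 to C5. The remaining bridge consists of two methylene carbons, C11 on C8 and C6 on C10, joined to each other by a single bond. Two bonds break: C8-C11 and C10-C6. C6-C11 rises to a double bond, and that bridge comes off as ethylene, `C=C`. The other product is `N#C[c:9]1[cH:10][cH:3][c:5](-c2ccccc2)[cH:8][c:4]1C#N`, a benzene ring built from C9, C4, C8, C5, C3 and C10. The two cyano groups stand on the adjacent carbons C9 and C4, the phenyl group stands on C5, and C8 lies between C4 and C5. In this ring C8-C4, C8-C5, C9-C10 and C10-C3 gain double-bond character, while C4-C9 and C3-C5 give up part of theirs. No structure was relaxed in a solvent model: each such model acts on the gas-phase geometries as they are; each barrier stands above the reactant at its lowest located minimum; the level is B3LYP-D3(BJ)/def2-SVP throughout, and the kind of energy is electronic. For this step the calculation gives a barrier of 30.8 kcal/mol in the gas phase and of 29.8 kcal/mol in a conductor-like polarizable continuum model of acetonitrile: the change of medium shifts the barrier by -1.0 kcal/mol. Across the 158 steps counted in this class, the shift of the barrier has -0.7 kcal/mol as its median and -1.2 kcal/mol to -0.1 kcal/mol as the span of eight in ten; this step is one of the counted; it lies within that span. Should a further step of the class come up, the estimate of the barrier in the conductor-like model of acetonitrile is the value in the gas phase less 0.7 kcal/mol, plus or minus 0.6 kcal/mol, the farthest that the span runs from its median; no error of a continuum model is in that margin, only the spread of the shift; with 0.6 kcal/mol of margin on 0.7 kcal/mol, eight cases of ten share the sign of the shift, while its size runs from -1.2 kcal/mol to -0.1 kcal/mol. Worked through for this step, 30.8 kcal/mol less 0.7 kcal/mol equals 30.1 kcal/mol, while the conductor-like model of acetonitrile gives 29.8 kcal/mol, and that leaves 0.3 kcal/mol, inside the margin; the barrier in the gas phase, left as it is, lies 1.0 kcal/mol from the value computed in the conductor-like model of acetonitrile.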